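Which bonds change in `C[B:6](C)[O:3][CH:5]=[CH2:7].FC(F)[CH:9]=[O:8]>>C[B:6](C)[O:8][C@@H:9](C(F)F)[CH2:7][CH:5]=[O:3]`, and what stands on each side of this step?

Two bonds have to be made, C7-C9 and B6-O8, and one has to be broken, O3-B6. The step drawn here, read from left to right, is an aldol addition of a boron enolate to an aldehyde over a ring of six in which boron passes from the enolate's oxygen to the aldehyde's.

Two molecules stand on the left. The first, `[CH2:7]=[CH:5][O:3][B:6](C)C`, is the boron enolate: a vinyl group sits on O3, with C5 as the carbon bound to that oxygen and C7 as the methylene end, and B6 on O3 carries two methyl groups. The second, `[O:8]=[CH:9]C(F)F`, is difluoroacetaldehyde, with O8 as its carbonyl oxygen and C9 as its carbonyl carbon, which bears a difluoromethyl group and a hydrogen.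

One molecule stands on the right, `C[B:6](C)[O:8][C@H:9]([CH2:7][CH:5]=[O:3])C(F)F`. Its new carbon-carbon bond is C7-C9, and C7 is now a methylene group. C5-O3 rises to a double bond, and C5 is the carbon of the aldehyde group of the product. C7-C5 drops to a single bond, and so does O8-C9. The two oxygens have traded roles: O3 is the carbonyl oxygen on the right, and O8 is the oxygen bound to boron. C9 is a stereocentre in the product, drawn as one configuration.

Both reaction energies are taken between the separate, relaxed molecules of the two sides, the reactant side's energy being taken off the product side's; everything here is at B3LYP-D3(BJ)/def2-SVP in the gas phase, the geometries and harmonic frequencies too; throughout this class two molecules become one. This step has an electronic reaction energy of -37.0 kcal/mol; with zero-point energy it stands at -33.6 kcal/mol: a correction of +3.4 kcal/mol. The correction is a change in zero-point energy, the energy that every vibration keeps even at absolute zero: two molecules end as one, so free motion has turned into further vibrations, and the product side holds more zero-point energy. Over 30,156 computed steps of every class in which two molecules become one (up to 28 non-hydrogen atoms), the corrections have +4.5 kcal/mol as their median, and four in five of them lie from +3.4 kcal/mol to +5.6 kcal/mol; without a class to go by, the rule by the count of molecules gives the estimate: the electronic reaction energy plus 4.5 kcal/mol, with a margin of 1.1 kcal/mol. That count is mostly of cycloadditions, though, and a whole class of any kind can lie outside its margin. Narrowed to this class (70 counted steps) the median correction is +4.2 kcal/mol and four in five fall between +3.3 kcal/mol and +4.8 kcal/mol; this step's own correction lies inside that range. The reaction energy with zero-point energy of a further step of this class is estimated as its electronic reaction energy plus 4.2 kcal/mol, the margin being 0.9 kcal/mol, and at least four in five of the counted corrections lie that near the median; what the margin covers is the correction's spread, not the error of a reaction energy. For this step the count of molecules alone leads to -32.5 kcal/mol, the calculation to -33.6 kcal/mol: a gap of 1.1 kcal/mol, inside the count's margin of 1.1 kcal/mol. With the class's median instead, -37.0 kcal/mol plus 4.2 kcal/mol makes -32.8 kcal/mol, 0.8 kcal/mol away from the computed -33.6 kcal/mol, inside the class's margin of 0.9 kcal/mol; here the class's rule comes nearer.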